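Question: how high is the barrier of the rearrangement `CC(=O)/[CH:5]=[CH:4]/[CH2:7][O:9][C:3](N(C)C)=[CH2:6]>>CC(=O)[C@@H:5]([CH2:6][C:3](N(C)C)=[O:9])[CH:4]=[CH2:7]`, and what do the different ways of quoting it come to?

Read the structures as drawn. C3 carries a dimethylamino group, the oxygen O9 and the methylene end C6. O9 is joined to the methylene carbon C7, next to C4. C5 bears an acetyl group. In this step C6-C5 forms and O9-C7 breaks. C3-O9 rises to a double bond and C7-C4 rises to a double bond. C6-C3 drops to a single bond and C4-C5 drops to a single bond. The reacting atoms form a ring of six atoms at the transition state, a boat, with the acetyl carbonyl s-cis to the reacting C4-C5 double bond.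

The forecaster reasoned that the amino group pushes electron density toward C6, which should ease the climb. The acetyl group was expected to help as well. The forecaster thought that the boat shape would cost something against a chair. For the reaction energy, the forecaster argued that the new amide carbonyl should release much energy, while the loss of conjugation of the enone would take some of it back.

For what comes next, energies are given in electronic energy at ωB97M-V/def2-TZVP//B3LYP-D3(BJ)/def2-SVP in the gas phase, unless something else is named, and a barrier is counted from the reactant at its lowest located minimum. The calculation finds a 26.0 kcal/mol barrier in electronic energy above the reactant at its lowest located minimum at ωB97M-V/def2-TZVP//B3LYP-D3(BJ)/def2-SVP in the gas phase. On the height of the climb, the blind forecast of 27.0 kcal/mol for the barrier in electronic energy above the reactant at its lowest located minimum at ωB97M-V/def2-TZVP//B3LYP-D3(BJ)/def2-SVP in the gas phase was 1.0 kcal/mol too high, which counts as a hit. The blind forecast of -23.0 kcal/mol for the reaction energy in electronic energy between the separate, relaxed molecules of the two sides at ωB97M-V/def2-TZVP//B3LYP-D3(BJ)/def2-SVP in the gas phase was 11.8 kcal/mol too high.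

Now the kind of energy. With the vibrational ground level included, the saddle point has a 25.0 kcal/mol barrier in electronic energy with zero-point energy above the reactant at its lowest located minimum at ωB97M-V/def2-TZVP//B3LYP-D3(BJ)/def2-SVP in the gas phase. As for the thermal terms, going from electronic energy to enthalpy at B3LYP-D3(BJ)/def2-SVP in the gas phase lowers the barrier, counted from the reactant at its lowest located minimum, by 1.5 kcal/mol. The free energy of activation is the difference in free energy between the transition state and the starting point of the count, at a chosen temperature and standard state. Computed in the harmonic way, this is a 26.8 kcal/mol barrier in free energy (harmonic, 1 atm) above the reactant at its lowest located minimum at ωB97M-V/def2-TZVP//B3LYP-D3(BJ)/def2-SVP in the gas phase. With the other treatment of the low modes and the other standard state, the step shows a 26.0 kcal/mol barrier in free energy (low modes after Grimme, 1 M) above the reactant at its lowest located minimum at ωB97M-V/def2-TZVP//B3LYP-D3(BJ)/def2-SVP in the gas phase.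

There remains the question of where the count begins. The same saddle point also stands for a 25.0 kcal/mol barrier in electronic energy above the minimum at the reactant end of the path at ωB97M-V/def2-TZVP//B3LYP-D3(BJ)/def2-SVP in the gas phase.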